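Let us start with what sits around the reacting atoms. On the left of the board stands `CO[Si:3]OC`, where Si3 carries two methoxy groups and no other substituent. Its partner is `CC(C)(C)[SiH3:9]`, where Si9 carries a tert-butyl group and three hydrogens, one of which we call H9. On the right we draw `CO[SiH:3](OC)[SiH2:9]C(C)(C)C`, where Si3 holds both methoxy groups, the former H9 and Si9, while Si9 keeps the tert-butyl group and its two remaining hydrogens.

Reading across the two sides, we count three bond changes. Si3-Si9 forms, Si3-H9 forms, and Si9-H9 breaks. The step drawn here, read from left to right, is an insertion of a silylene into the Si-H bond of a hydrosilane.

We have one set of structures to work from. The saddle point and the minima on both sides were optimised at B3LYP-D3(BJ)/def2-SVP, and every other level here is a single point on those geometries. So what is open? How high is the barrier at each level? How far does the number differ from one level to the next? What reaction energy does each level give?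

One line for the corner of the board: the setting, unless another is named: electronic energy, B3LYP-D3(BJ)/def2-SVP, the gas phase, with a barrier measured from the separated molecules.

We take the shifts one at a time. The level whose name opens the same way as the geometry's own comes first: from B3LYP-D3(BJ)/def2-SVP to B3LYP/6-31G(d)//B3LYP-D3(BJ)/def2-SVP the barrier, counted from the separated molecules, rises by 6.9 kcal/mol; both barriers are in electronic energy in the gas phase. The remaining level carries a different name: from B3LYP-D3(BJ)/def2-SVP to ωB97X-D/6-311+G(d,p)//B3LYP-D3(BJ)/def2-SVP the barrier, counted from the separated molecules, rises by 1.6 kcal/mol; both barriers are in electronic energy in the gas phase.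

With the shifts written down, we turn to the barriers themselves, in the same order of levels. Keeping the structures of the saddle point and of the minima on both sides as B3LYP-D3(BJ)/def2-SVP gave them, the barrier in electronic energy above the separated molecules in the gas phase is 21.5 kcal/mol at B3LYP-D3(BJ)/def2-SVP, 28.4 kcal/mol at B3LYP/6-31G(d) and 23.1 kcal/mol at ωB97X-D/6-311+G(d,p).

Now the reaction energies, for the step from the two molecules on the left to the one on the right. The level of the geometries comes first, with a reaction energy of -28.9 kcal/mol at B3LYP-D3(BJ)/def2-SVP in the gas phase, in electronic energy, between the separate, relaxed molecules of the two sides. The first single point gives a reaction energy of -21.9 kcal/mol at B3LYP/6-31G(d)//B3LYP-D3(BJ)/def2-SVP in the gas phase, in electronic energy, between the separate, relaxed molecules of the two sides. The second single point brings a reaction energy of -28.4 kcal/mol at ωB97X-D/6-311+G(d,p)//B3LYP-D3(BJ)/def2-SVP in the gas phase, in electronic energy, between the separate, relaxed molecules of the two sides.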